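Look at what is drawn. Both lactones, `CC(=O)O[C:2]1=[CH:8][CH2:4][C:1](=O)[O:6][C@@H:9]1C` and `CC(C)[C:2]1=[CH:8][CH2:4][C:1](=O)[O:6][C@H:9]1C`, have a six-membered ring with C2 double-bonded to C8, a methyl group on C9, and O6 joining C9 to the carbonyl carbon C1. The one change is the group on C2: acetoxy in one member, isopropyl in the other, attached through oxygen in the first and through carbon in the second. For the acetoxy member the reaction is drawn as `CC(=O)O[C:2]1=[CH:8][CH2:4][C:1](=O)[O:6][C@@H:9]1C>>CC(=O)O/[C:2]([CH:8]=[CH2:4])=[CH:9]\C.O=[C:1]=[O:6]`, and the isopropyl member differs only in that group. C4-C1 and C9-O6 break and carbon dioxide leaves. C4-C8, C2-C9 and C1-O6 each rise to a double bond, and C8-C2 drops to a single bond. The varied group thus sits on a reacting atom: C2 keeps all its neighbours while both of its ring bonds change.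

The forecaster pictured partial positive charge spread over C9, C2 and C8 at the transition state. It reasoned that a lone-pair donor on C2 would do the most good there, which is probably mistaken: C2 is the middle carbon of that allyl unit, where such a donor does little to stabilise the charge. The forecaster argued that the acetoxy oxygen would remain a genuine donor despite its ester carbonyl. It judged the isopropyl group to be only a weak donor with no lone pair. It expected the acetoxy member to have the lower barrier. It also guessed a figure for the gap.

For the energies, the level is ωB97M-V/def2-TZVP//B3LYP-D3(BJ)/def2-SVP in the gas phase and the energies are given in electronic energy, unless something else is named; a barrier is counted from the reactant at its lowest located minimum. The blind forecast that the acetoxy member would have the lower barrier holds: the barrier in electronic energy above the reactant at its lowest located minimum at ωB97M-V/def2-TZVP//B3LYP-D3(BJ)/def2-SVP in the gas phase for the isopropyl member, 43.0 kcal/mol, is higher than that for the acetoxy member, 41.2 kcal/mol. Read as one figure, the barrier in electronic energy above the reactant at its lowest located minimum at ωB97M-V/def2-TZVP//B3LYP-D3(BJ)/def2-SVP in the gas phase of the acetoxy member lies 1.8 kcal/mol below that of the isopropyl member. On the size of that difference, the blind forecast of 3.0 kcal/mol for the gap by which the acetoxy member would lie below the other, both barriers taken in electronic energy above the reactant at its lowest located minimum at ωB97M-V/def2-TZVP//B3LYP-D3(BJ)/def2-SVP in the gas phase, came out 1.2 kcal/mol too large, which counts as a hit.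

Now the transition states. The bonds to ask about are C9-O6, at the atom joined to C2, and then C4-C1, on the far side of C8. Bond orders are Wiberg bond orders in the IAO basis, at B3LYP-D3(BJ)/def2-SVP. C9-O6 is further along than C4-C1 at the transition state of the acetoxy member, and C9-O6 is further along than C4-C1 at the transition state of the isopropyl member. Placing the two structures side by side, the two members are about the same in the C4-C1 distance, the C9-O6 distance, the share of its change in bond order that C4-C1 has made and the share of its change in bond order that C9-O6 has made, all at the transition state. Along the path, the transition state is central in both members.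

The step ends at carbon dioxide and an open chain, `C=C/C(=C/C)OC(C)=O` for the acetoxy member and `C=C/C(=C/C)C(C)C` for the isopropyl member. The reaction energy in electronic energy between the separate, relaxed molecules of the two sides at ωB97M-V/def2-TZVP//B3LYP-D3(BJ)/def2-SVP in the gas phase for the isopropyl member, 8.1 kcal/mol, is higher than that for the acetoxy member, 0.8 kcal/mol. For comparison, the barrier in electronic energy above the reactant at its lowest located minimum at B3LYP-D3(BJ)/def2-SVP in the gas phase for the isopropyl member, 36.9 kcal/mol, and that for the acetoxy member, 36.3 kcal/mol, are about the same.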